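For the step `O=S(c1cc(ccc1)C(N(C[CH:5]=[CH2:7])c1[c:1]cc(cc1C(O)=O)[N+]([O-])=O)=O)(=O)N1CCOCC1>>C1CN(CCO1)S(=O)(c1cc(C(=O)N2c3[c:1](cc([N+](=O)[O-])cc3C(=O)O)[C@H:5]([CH2:7])C2)ccc1)=O`, state which bonds change, what the transition state looks like and how high the barrier is.

C5-C1 forms, and C7-C5 becomes single. This is a five-membered ring closure by an aryl radical on an allyl group.

In the reactant, C1 is a benzene ring carbon that carries no hydrogen and bears the radical centre. One ring neighbour of C1 carries the amide nitrogen. That nitrogen holds the allyl group, in which a methylene links it to C5, and C5 is double-bonded to the terminal carbon C7. The same nitrogen also holds a benzoyl group with a morpholine sulfonyl substituent. The carboxylic acid and nitro groups stand on the benzene ring, each meta to C1. In the product, C1 and C5 are bonded, so a new ring runs through C1, its nitrogen-bearing neighbour, the nitrogen, the methylene and C5. C7 is now a methylene radical carbon outside that ring, attached to C5.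

How far apart are C5 and C1 at the transition state, and what has happened to C7-C5 there? The optimised transition state has a C5-C1 separation of 2.34 Å at the saddle point and C7-C5 measuring 1.34 Å at the saddle. The alkene in the reactant has C7-C5 of length 1.32 Å at the path's reactant end. The product has C7-C5 at 1.49 Å at the end of the path, beside C5-C1 of length 1.52 Å at the end of the path.

How high does the barrier lie? For the energies, the scale is gas-phase electronic energy, from the reactant-side minimum. A neural network potential named OrbMol v2 supplied energies and coordinates. The computation returns a 2.9 kcal/mol barrier. The path began from a single initial conformer.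

And where does the step finish? The computed answer is a -35.3 kcal/mol reaction energy, between the two end minima. The potential aims to copy ωB97M-V in def2-TZVPD.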